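The forecaster could see the structures of this step, the list of bonds that change, the level and the medium. It could not see any number from the calculation. The step is drawn as `[H]/N=[C:9](C(C)(C)O)\[N+:7](=[CH:4]\C)[CH2-:1]>>[H]/N=[C:9](/C(C)(C)O)[CH2:1]/[N:7]=[CH:4]\C`. In the reactant, C1 is a methylene carbon with a formal negative charge, and it is bound to N7. N7 carries a formal positive charge, a double bond to C4 and a single bond to C9. C9 has a double bond to a nitrogen that bears hydrogen, and it also holds a carbon with two methyl groups and a hydroxyl group. In the product, C1 links C9 to N7, and no formal charge remains. C1-C9 forms and C9-N7 breaks. At the transition state, C1, C9 and N7 form a three-membered ring, and C4 stands outside it.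

The forecaster pictured a concerted shift of C9 from N7 to C1, with all three atoms partially bonded. It reasoned that the carbanion on C1 could approach C9 in an addition-like fashion and push electron density into the double bond at C9. It argued that conjugation with the iminium unit should make C1 less nucleophilic and raise the barrier somewhat. The forecaster judged the height of the barrier from this picture. The forecaster expected C1-C9 to be long at the transition state. It expected C9-N7 to be stretched beyond a single bond and still clearly bonded. The forecaster thought the strong exothermicity should put the transition state before the midpoint of bond-length change; it concluded that the three-membered arrangement would keep both bonds partly formed and the transition state central.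

For the energies that come next, energies are given in electronic energy at ωB97M-V/def2-TZVP//B3LYP-D3(BJ)/def2-SVP in the gas phase, unless something else is named, and a barrier is counted from the minimum at the reactant end of the path. The calculation gives a barrier in electronic energy above the minimum at the reactant end of the path at ωB97M-V/def2-TZVP//B3LYP-D3(BJ)/def2-SVP in the gas phase that comes to 29.2 kcal/mol. The blind forecast of 22.0 kcal/mol for the barrier in electronic energy above the minimum at the reactant end of the path at ωB97M-V/def2-TZVP//B3LYP-D3(BJ)/def2-SVP in the gas phase lies 7.2 kcal/mol under the calculated value. The full step comes with a -36.0 kcal/mol reaction energy in electronic energy between the minima at the two ends of the path at ωB97M-V/def2-TZVP//B3LYP-D3(BJ)/def2-SVP in the gas phase.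

Geometry is the next question. At the forming bond, the optimised structure has C1-C9 measuring 1.80 Å at the transition state, and the path ends with C1-C9 measuring 1.52 Å at the product end of the path. The blind forecast of 2.05 Å for C1-C9 at the transition state is 0.25 Å longer than the calculated value. The breaking bond starts with C9-N7 measuring 1.46 Å at the reactant end of the path and reaches C9-N7 measuring 1.56 Å at the transition state. The forecast of 1.72 Å for C9-N7 is 0.16 Å longer than the calculated value.

Electronic measures describe the same saddle point, and the bond orders are of Wiberg's kind, in the IAO basis and the charges are IAO charges, at B3LYP-D3(BJ)/def2-SVP. The two bonds that form and break appear as C1-C9 with a bond order of 0.54 at the transition state and C9-N7 with a bond order of 0.71. Around N7, the calculation has C1-N7 with a bond order of 1.09 and C4-N7 with a bond order of 1.59. The three ring atoms can then be followed one at a time. The reactant has a charge of -0.41 e on C1 at the reactant end of the path, and the saddle point has a charge of -0.28 e on C1 at the transition state. The migrating carbon goes from a charge of 0.26 e on C9 at the reactant end of the path to a charge of 0.24 e on C9 at the transition state. The nitrogen goes from a charge of 0.03 e on N7 at the reactant end of the path to a charge of -0.07 e on N7 at the transition state. C1-C9 has covered 54% of the way to its product bond order, and C9-N7 has covered 24% of the way to its product bond order. On average the two forming and breaking bonds stand at 39% of their change in bond order. C1-C9 is further along than C9-N7 at the transition state. Along the path the bonds change in one stage. The blind forecast that the transition state would be central does not hold: the saddle point is early.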